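Let us start with what is drawn on the board. The reactant is `C[O:3][C:2](=[O:9])/[C:5](N)=[CH:1]/N`. C2 is the ester carbon: it carries the carbonyl oxygen O9 and the methoxy oxygen O3, and it is joined to C5. C5 bears an amino group and is double-bonded to C1, which carries a hydrogen and a second amino group. The product is `C[O:3][C@@H:1](N)[C:5](N)=[C:2]=[O:9]`. There the methoxy oxygen sits on C1, next to that amino group, and C2 stands between two double bonds, one to C5 and one to O9.

Now the bookkeeping. C1-O3 forms. C2-O3 breaks. C5-C1 drops to a single bond, and C2-C5 rises to a double bond. The atoms C1, C5, C2 and O3 make a ring of four at the transition state, with the methoxy group passing from one end of the three-carbon chain to the other. There is no second reagent.

What would one say from the structures alone? The forecaster reasoned that the migrating oxygen could not hold on to both ends of the chain with good overlap. It reasoned that the old carbon-oxygen bond would therefore have to stretch before the oxygen could reach the other carbon. The amino group on C1 was expected to steady positive charge there, and the rest of the skeleton was expected to take up the charge left by the leaving methoxy group. So the forecaster pictured a single transition state with two stages hidden in the path, breaking and then closing. The forecaster judged the product to be the less stable partner, and it expected a late transition state with the oxygen already detached from C2. The barrier was expected to be high, given the poor overlap and the loss of conjugation.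

Before we walk the path, two conventions. On energies: unless something else is named, an energy here is an electronic energy at B3LYP-D3(BJ)/def2-SVP in the gas phase, and a barrier is counted from the minimum at the reactant end of the path. On bonding: by bond order is meant the Wiberg bond order in the IAO basis.

We begin at the reactant end of the stretch and look at where O3 stands relative to its two carbons: at 1% of the stretch of the path in which the bonds change the electronic energy at B3LYP-D3(BJ)/def2-SVP in the gas phase is 14.3 kcal/mol above the minimum at the reactant end of the path, with C1-O3 at 2.63 Å (bond order 0.01), C2-O3 at 1.39 Å (0.93).

Next we go to the top of the profile and ask the same of the same two bonds. The calculation gives this position for the saddle point: the transition state lies at 68% of the stretch of the path in which the bonds change. In the four-membered ring there, at 68% of the stretch of the path in which the bonds change the electronic energy at B3LYP-D3(BJ)/def2-SVP in the gas phase is 55.5 kcal/mol above the minimum at the reactant end of the path, with C1-O3 at 1.84 Å (bond order 0.46), C2-O3 at 1.69 Å (0.53).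

How do the two carbon-oxygen bonds share the path? For the new bond, C1-O3 reaches half of its change at 68% of the stretch of the path in which the bonds change. For the old bond, C2-O3 reaches half of its change at 68% of that stretch. On the sequence: the blind forecast that C2-O3 would change before C1-O3 along the path stays open: the calculation does not settle it. On the shape of the path: the forecast that the path would run in two stages does not hold: the path runs in one stage. On the place of the saddle point: the forecast that the transition state would be late does not hold: judged by how far the bond changes have come, the transition state is central.

That leaves the height of the climb. The calculation gives a barrier of 55.5 kcal/mol in electronic energy above the minimum at the reactant end of the path at B3LYP-D3(BJ)/def2-SVP in the gas phase. With the second functional on the same geometry it gives a barrier of 55.9 kcal/mol in electronic energy above the minimum at the reactant end of the path at ωB97M-V/def2-TZVP//B3LYP-D3(BJ)/def2-SVP in the gas phase. On the height: the blind forecast of 45.0 kcal/mol for the barrier in electronic energy above the minimum at the reactant end of the path at B3LYP-D3(BJ)/def2-SVP in the gas phase came out 10.5 kcal/mol too low.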